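What happens to the atoms of this open-chain amine when it comes apart into two molecules, and how high is the barrier of that step?

Let us begin with what the drawing puts at the reacting atoms: `[H]/N=[CH:7]\[CH2:2][CH2:4][NH:8]C>>[CH2:2]=[CH2:4].[H]/N=[CH:7]\[NH:8]C`.

The steps of one class all share one pattern of changing bonds between the same elements; in this step a carbon-nitrogen bond forms, a carbon-carbon bond breaks, a carbon-nitrogen bond breaks and a carbon-carbon single bond becomes a double bond; the members are steps that start from one molecule, taken from two public data sets and computed anew. The sorting looks at the changing bonds and at which of them share an atom, at nothing beyond in the molecule; the members hold up to 10 non-hydrogen atoms.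

The reactant is one open chain, and four of its atoms react. At one end stands C7, the carbon of an imine: it bears one hydrogen and a double bond to a nitrogen that carries a hydrogen of its own. At the other end stands N8, a secondary amine nitrogen with one hydrogen and a methyl group. Between these two lie C2 and C4, both methylene groups, with C2 joined to C7 and C4 joined to N8. In this one step the N8-C7 bond forms, the C2-C7 bond breaks and the C4-N8 bond breaks, while C4-C2 rises to a double bond. At the saddle point C7, C2, C4 and N8 form a ring of four atoms. Two molecules come out of the step. One is ethene, with the new double bond between its methylene ends C2 and C4. The other is an amidine, in which C7 now bears N8 in addition to its hydrogen and the imine nitrogen.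

One level throughout, B3LYP-D3(BJ)/def2-SVP, geometries and harmonic frequencies included; 298.15 K, an ideal gas at 1 atm; in this class one molecule passes through the saddle point; each barrier is taken from the minimum at the reactant end of the path. From electronic to Gibbs free energy a barrier adds three changes: zero-point energy, thermal enthalpy, and entropy times minus the temperature. This step's barrier is 71.1 kcal/mol in electronic energy and 69.4 kcal/mol in free energy: a correction of -1.7 kcal/mol. Four in five of 387 counted steps of the class show a correction from -3.4 kcal/mol to -0.8 kcal/mol, median -1.9 kcal/mol; this step's correction lies inside that range. The rule to carry over: electronic barrier less 1.9 kcal/mol gives the barrier in free energy, within 1.5 kcal/mol for at least four in five counted steps. Here: 71.1 kcal/mol less 1.9 kcal/mol leaves 69.2 kcal/mol, against 69.4 kcal/mol computed: 0.2 kcal/mol apart, inside the margin.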